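`[Pd:4](<-[P:6](C(C)(C)C)(C(C)(C)C)c1c(-c2ccccc2)cccc1)([CH2:2][CH2:5]c1ccccc1C(Nc1c(=O)n2nc(sc2nc1)COC)=O)[Cl:3]`

Begin at the metal, palladium Pd4, and look at what sits around it in this step: `[Pd:4](<-[P:6](C(C)(C)C)(C(C)(C)C)c1c(-c2ccccc2)cccc1)([CH2:2][CH2:5]c1ccccc1C(Nc1c(=O)n2nc(sc2nc1)COC)=O)[Cl:3]>>[PdH:4]<-1(<-[CH:5](c2ccccc2C(=O)Nc2c(=O)n3nc(COC)sc3nc2)=[CH2:2]1)([Cl:3])<-[P:6](C(C)(C)C)(C(C)(C)C)c1c(cccc1)-c1ccccc1`. The ligands of Pd4 at the start include a biphenylyl di-tert-butylphosphine and chloride. The phosphorus P6 carries its tert-butyl groups and an aryl ring, and that ring bears a phenyl group on the neighbouring ring carbon. The remaining group on Pd4 is an alkyl chain, attached through the methylene carbon C2. From C2 the chain runs on to C5, which holds H5 and a benzene ring. That ring carries an amide on the ring carbon next to its link with C5, and the amide nitrogen leads to a fused ring system with a ring carbonyl, a sulfur and a methoxymethyl arm. All of this far end is a passenger, drawn alike in both forms. Geometries and energies were obtained with OrbMol v2 (a neural network potential).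

What kind of step do you have here? What happens here is the loss of a beta hydrogen from a palladium alkyl to the metal. Which atoms take part? In the drawing Pd4-H5 forms while C5-H5 breaks; C5 joins Pd4 as part of the bound alkene. Now for what the drawing leaves open. Where does H5 sit before it moves? At the start H5 and C5 are held by Pd4 in an agostic contact, which the drawing omits. And how do the groups lie around the metal? On Pd4, C2 lies opposite P6 at the start and the former H5 opposite Cl3 at the end, and no rearranged form was computed.

Now walk through the shape, and follow the migrating hydrogen first. C5-H5 goes from 1.19 Å at the outset to 1.64 Å at the top. Pd4-H5 runs from 1.55 Å at the top to 1.50 Å at the finish. Then turn to the carbon framework under the metal. At the outset Pd4-C5 is 2.33 Å, at the top 2.28 Å. Pd4-C2 goes from 2.00 Å through 2.12 Å at the top to 2.28 Å. C2-C5 is 1.48 Å at the outset, 1.40 Å at the top and 1.36 Å at the finish. Do the spectator ligands take part in this motion? Pd4-P6 measures 2.36 Å at the top, against 2.43 Å at the outset and 2.29 Å at the finish. At the outset Pd4-Cl3 is 2.35 Å, at the top 2.40 Å, at the finish 2.44 Å.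

Before you read any energy, note where the figures come from. OrbMol v2 aims to copy ωB97M-V/def2-TZVPD; a small network taught at this level on similar steps corrected the electronic energies. How tall is the climb, then? Numbers mean gas-phase electronic energy, measured from the starting form, save where noted. You pay a barrier of 3.0 kcal/mol in electronic energy, and the second ledger gives a barrier that comes to 2.6 kcal/mol in free energy (298 K, one atmosphere, low modes after Grimme). The barrier belongs to a single initial conformer. Where does the walk end? End minus start comes to 0.9 kcal/mol in electronic energy, and the two count as level. In free energy at 298 K, end minus start is 1.0 kcal/mol. Thermal terms stem from the uncorrected potential. How much weight can you put on these figures? In one direction, forward or back, the barrier is near the error of the method. Keep a further point in mind: the electronic energies include no zero-point energy, while a hydrogen moves in this step. And what of the wider cycle around this step? Only this step of the cycle was computed.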